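In `CC(C)[C@@]1(C)C[C@@:6]2(C)[N:2]=[N:1][C@@H:7]1[N:4]=[N:9]2>>CC(C)[C@@]1(C)C[C:6](C)=[N:2][N:1]=[CH:7]1.[N:4]#[N:9]` the bonds that have to be broken are C6-N9 and N4-C7, and no bond has to form between atoms that start apart. The reactant is a neutral molecule with two nitrogen-nitrogen double bonds, N1-N2 and N4-N9. C6 carries N2 and N9 as nitrogen neighbours, and C7 carries N1 and N4, so two separate pairs of nitrogen atoms span these two carbons. Another link between C6 and C7 runs through two carbon atoms: a methylene group attached to C6 and a quaternary carbon attached to C7. C6 bears a methyl group and C7 a hydrogen, and the quaternary carbon next to C7 bears a methyl group and an isopropyl group. As C6-N9 and N4-C7 break, N4 and N9 leave as dinitrogen, and N4-N9 rises to a triple bond. The organic product contains one six-membered ring with two adjacent nitrogen atoms. In that ring, N1-N2 drops to a single bond, while C6-N2 and C7-N1 each rise to a double bond; C6 now bears only its methyl group and its methylene neighbour beside N2, and C7 its hydrogen and the quaternary carbon beside N1. The numbers of 30 reactions of our own computing, each, as drawn, a retro-Diels-Alder loss of dinitrogen from the bridged adduct of an azine and an alkene or allene, stand together on a card (a summary in numbers, counted over reactions of one class) of this reaction's class; these reactions all start from the adduct of 3-methyl-1,2,4,5-tetrazine, pyridazine or a 1,2,4-triazine, and a monosubstituted alkene, an (E)-1,2-disubstituted alkene, a 1,1-disubstituted alkene or a cyclopropene; in all they have 13 to 15 non-hydrogen atoms. A barrier counts from the minimum at the reactant end of the path; all energies are electronic, at ωB97M-V/def2-TZVP//B3LYP-D3(BJ)/def2-SVP in the gas phase. Eight of ten barriers of the card lie between 9.3 kcal/mol and 12.6 kcal/mol; the median is 10.2 kcal/mol. The card's test on itself: each member is left out in turn and given the median of the others; the mean absolute error is 1.1 kcal/mol, and 83% of the estimates lie within two kcal/mol. The card's estimate for this reaction, made without it, comes to 10.2 kcal/mol. 11.4 kcal/mol is the barrier from this reaction's own calculation. Held against the range that eight in ten of the card's barriers fill, this barrier lies inside it. The estimate came out 1.2 kcal/mol too low, a miss about as large as the card's mean error of 1.1 kcal/mol. The two breaking bonds go by length on the card: the shorter of each reaction with the shorter ones, the longer with the longer; at the saddle point, eight of ten of the card's reactions show the shorter breaking bond (N4-C7 here) at 1.77 Å to 1.81 Å; estimate 1.80 Å, calculation 1.79 Å; eight of ten of the card's reactions show the longer breaking bond (C6-N9 here) at 1.83 Å to 1.88 Å; estimate 1.84 Å, calculation 1.83 Å.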